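For the step `C[C:7](C)=[CH:5][CH2:1][O:3][S@@:2](C)=O>>C[C:7](C)([CH:5]=[CH2:1])[S:2](C)(=O)=[O:3]`, which bonds change, and what barrier does the calculation give? C7-S2 has to be made and C1-O3 has to be broken. As drawn, from left to right, this step is a [2,3] rearrangement of an allyl sulfinate to an allyl sulfone. In the reactant, S2 carries a methyl group, a doubly bonded oxygen and O3, and O3 leads through the methylene carbon C1 to C5, which is double-bonded to C7; C7 carries two methyl groups. C7 and S2 stand at the two ends of the chain C7, C5, C1, O3, S2. At the saddle point these reacting atoms form a ring of five atoms. C7-C5 drops to a single bond, C5-C1 rises to a double bond, and O3-S2 rises to a double bond. In the product C7 bears S2, S2 bears two doubly bonded oxygens and its methyl group, and C1 is a terminal methylene end.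

Gas phase, electronic energies, barriers from the reactant at its lowest located minimum; the geometries come from B3LYP-D3(BJ)/def2-SVP. Between B3LYP/def2-SVP and B3LYP-D3(BJ)/def2-SVP this step's barrier moves by -1.9 kcal/mol: from 36.1 kcal/mol to 34.2 kcal/mol. Of its class 98 steps are computed alike: for them that move has a median of -1.2 kcal/mol, and eight of ten lie between -2.2 kcal/mol and +0.3 kcal/mol: this step lies inside that span. The allowance is larger than the size of the class's median move, -1.2 kcal/mol, and carries more weight; for a next step computed alike expect the barrier at B3LYP-D3(BJ)/def2-SVP within 1.5 kcal/mol of its barrier at B3LYP/def2-SVP plus the class's median: of the steps counted, eight of ten or more bear that out. By themselves this step's two barriers differ by 1.9 kcal/mol; after the median is added the sum, 34.9 kcal/mol, stands 0.7 kcal/mol away, within the allowance. The 98 steps counted include this step.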